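What could the forecaster see? It could see the drawn structures and the bonds that change. What could it not see? It had no number from the calculation, so you stand where it stood when you read this reaction: `[c:7]1([cH:8][c:2](CCc2ccc(OC)cc2)[cH:4]c(O[C@@H]2O[C@@H]([C@@H](O)[C@H](O)[C@H]2O)CO)c1C)[O:1][C:3](C)(C)[CH:5]=[CH2:10]>>O[C@H]1[C@@H]([C@@H](O)[C@@H](O[C@@H]1CO)OC1=C([C:7]([C@H:8]([CH2:10][CH:5]=[C:3](C)C)[C:2](CCc2ccc(OC)cc2)=[CH:4]1)=[O:1])C)O`

The change drawn is a Claisen shift of an allyl aryl ether.

Read the left side with care. O1 links the ring carbon C7 to C3, and C3 carries two methyl groups and a vinyl group made of C5 and C10. C8 is a ring carbon next to C7, and it bears a hydrogen. C2 carries the two-carbon chain to the methoxyphenyl ring, and C4 is the ring carbon on the far side of C2. The sugar hangs on its oxygen from the ring carbon next to C4.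

Now read the right side. In the product C10-C8 is a new bond and C3-O1 is lost. O1-C7 turns into a double bond, and so do C5-C3 and C2-C4. C10-C5, C7-C8 and C8-C2 each drop to a single bond.

What did the forecaster make of this? The forecaster reasoned that the main cost would lie in the ring giving up its aromatic character. It thought the two methyl groups on C3 would weaken the carbon-oxygen bond. It argued that they would also stabilise a partial positive, allyl-like character on the C3-C5-C10 fragment. The forecaster judged that a trisubstituted alkene in the product would help too. It expected these effects to bring the barrier below that of a plain allyl aryl ether.

And the transition state? The forecaster pictured bond breaking ahead of bond making. It reasoned that the two methyl groups would push the structure toward a dissociative, aryloxy-allyl-like form, with C3-O1 strongly stretched. It expected C10-C8 to remain long, since the ring should resist losing its aromatic character.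

Now turn to the calculation.

The source of both geometries and energies is a neural network potential, OrbMol v2.

Barriers start from the path's first minimum, in gas-phase electronic energy, if nothing else is said.

How high is the step? The computation gives a 34.5 kcal/mol barrier. The blind guess of 32.0 kcal/mol for the barrier lay 2.5 kcal/mol too low. Next comes a reaction energy of 6.0 kcal/mol between the path's two minima. The path began from one initial conformer.

What about the new bond? You find a C10-C8 distance of 1.57 Å at the end of the path, beside C10-C8 of length 2.18 Å in the transition state. The guess of 2.40 Å for C10-C8 proved 0.22 Å too long.

GFN2-xTB provided the Wiberg bond orders. For the new bond you read a C10-C8 bond order of 0.32 in the transition state. What of the vinyl carbons and their neighbour? The computed structure has a C10-C5 bond order of 1.50 and a C5-C3 bond order of 1.39. Oxygen on the ring shows an O1-C7 bond order of 1.42. Around the ring you meet a C7-C8 bond order of 1.19, a C8-C2 bond order of 1.26 and a C2-C4 bond order of 1.53.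

And the bond that breaks? Its computed value is a C3-O1 bond order of 0.28. Its stretch appears as C3-O1 at 1.44 Å in the path's first minimum, beside a C3-O1 distance of 2.11 Å in the transition structure. The guess of 2.30 Å for C3-O1 turned out 0.19 Å too long. The potential mimics ωB97M-V in def2-TZVPD. The energy of the saddle point was lowered by three tenths of a kcal/mol, to agree with DFT on similar steps.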